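For the diene `C=C/C=C/Cl` and the dienophile `CC(C)=CC=O`, what tells the four ring-forming paths open to this pair apart at their transition states, and what barrier does each path have?

All four paths start from the same two molecules, drawn with labels as `Cl/[CH:8]=[CH:4]/[CH:9]=[CH2:1]` and `C[C:3](C)=[CH:2]C=O`. In the diene the chain of carbons runs C8, C4, C9, C1, with the chlorine on C8 and a methylene end at C1. In the dienophile the double bond joins C3, which carries two methyl groups, to C2, which carries the formyl group. Two new bonds must link the ends of the diene to these two carbons, and there are two ways of pairing them. The meta paths form C1-C2 and C8-C3. The ortho paths form C1-C3 and C8-C2. Each pairing then goes by two names, endo and exo: in endo the formyl group points towards the diene's two inner carbons, in exo away from them.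

The endo meta path is drawn as `Cl/[CH:8]=[CH:4]/[CH:9]=[CH2:1].C[C:3](C)=[CH:2]C=O>>C[C:3]1(C)[C@@H:8](Cl)[CH:4]=[CH:9][CH2:1][C@H:2]1C=O`, and the exo ortho path as `Cl/[CH:8]=[CH:4]/[CH:9]=[CH2:1].C[C:3](C)=[CH:2]C=O>>C[C:3]1(C)[CH2:1][CH:9]=[CH:4][C@@H:8](Cl)[C@@H:2]1C=O`. The endo ortho path ends in `C[C:3]1(C)[CH2:1][CH:9]=[CH:4][C@@H:8](Cl)[C@H:2]1C=O`, and the exo meta path in `C[C:3]1(C)[C@@H:8](Cl)[CH:4]=[CH:9][CH2:1][C@@H:2]1C=O`. Each of these products holds a new ring of six carbons. In each of them C9-C4 rises to a double bond, while C1-C9, C4-C8 and C2-C3 drop to single bonds.

Three questions are open. How far have the new bonds come at each transition state? Which of the two has come further on each path? How high is each barrier?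

At each transition state the reacting atoms form a ring of six atoms. To follow the bonds there, note that the bond orders are of Wiberg's kind, in the IAO basis, at B3LYP-D3(BJ)/def2-SVP.

Take the endo meta path: C1-C2 stands at 34% of its change in bond order at the transition state of the endo meta path, and C8-C3 stands at 37% of its change in bond order. For this pair, the two forming bonds have made 36% of their change in bond order on average.

The exo ortho path makes the other pair of bonds: C1-C3 stands at 48% of its change in bond order at the transition state of the exo ortho path, and C8-C2 stands at 26% of its change in bond order. For this pair, the two forming bonds have made 37% of their change in bond order on average.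

The endo ortho path makes the same bonds as the exo ortho path: C1-C3 stands at 49% of its change in bond order at the transition state of the endo ortho path, and C8-C2 stands at 26% of its change in bond order. For this pair, the two forming bonds have made 37% of their change in bond order on average.

The exo meta path returns to the bonds of the endo meta path: C1-C2 stands at 35% of its change in bond order at the transition state of the exo meta path, and C8-C3 stands at 37% of its change in bond order. For this pair, the two forming bonds have made 36% of their change in bond order on average.

Now the energies. Here the level is ωB97M-V/def2-TZVP//B3LYP-D3(BJ)/def2-SVP in the gas phase, energies are told in electronic energy and a barrier is measured from the separated molecules, save where something else is named. With that settled, the four paths line up: in rising order of the barrier in electronic energy above the separated molecules at ωB97M-V/def2-TZVP//B3LYP-D3(BJ)/def2-SVP in the gas phase: the exo ortho path, 20.9 kcal/mol, and the endo ortho path, 21.2 kcal/mol, and the endo meta path, 21.3 kcal/mol, and the exo meta path, 21.5 kcal/mol, about the same.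

Turning to the two ortho paths, the barrier in electronic energy above the separated molecules at ωB97M-V/def2-TZVP//B3LYP-D3(BJ)/def2-SVP in the gas phase of the endo ortho path and that of the exo ortho path lie 0.3 kcal/mol apart, which counts as about the same. As the verdict on this pair, the exo ortho path and the endo ortho path lie too close to name a winner. Each meta path can be set beside the exo ortho path as well: the barrier in electronic energy above the separated molecules at ωB97M-V/def2-TZVP//B3LYP-D3(BJ)/def2-SVP in the gas phase of the exo ortho path and that of the endo meta path lie 0.4 kcal/mol apart, which counts as about the same, and the barrier in electronic energy above the separated molecules at ωB97M-V/def2-TZVP//B3LYP-D3(BJ)/def2-SVP in the gas phase of the exo ortho path and that of the exo meta path lie 0.6 kcal/mol apart, which counts as about the same. All four paths span a range of 0.6 kcal/mol between the lowest and the highest value of the barrier in electronic energy above the separated molecules at ωB97M-V/def2-TZVP//B3LYP-D3(BJ)/def2-SVP in the gas phase in the series.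

What then sets the transition states apart? The next question concerns the balance between the two new bonds in each one. In rising order of the synchronicity at the transition state: the endo ortho path, 0.69, and the exo ortho path, 0.71, about the same; the endo meta path, 0.96, and the exo meta path, 0.96, about the same.

Which bond has come further on each meta path? At the transition state of the endo meta path, C8-C3 and C1-C2 are about equally far along, and C8-C3 and C1-C2 are about equally far along at the transition state of the exo meta path.

And on each ortho path? C1-C3 is further along than C8-C2 at the transition state of the exo ortho path, and C1-C3 is further along than C8-C2 at the transition state of the endo ortho path.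

Where do the transition states stand along the way from reactants to products? In the calculation, the transition state is early in all four paths.

The products remain to be compared. The endo meta path has a reaction energy of -42.2 kcal/mol in electronic energy between the separate, relaxed molecules of the two sides at ωB97M-V/def2-TZVP//B3LYP-D3(BJ)/def2-SVP in the gas phase on the endo meta path. The exo ortho path has a reaction energy of -43.1 kcal/mol in electronic energy between the separate, relaxed molecules of the two sides at ωB97M-V/def2-TZVP//B3LYP-D3(BJ)/def2-SVP in the gas phase on the exo ortho path. The endo ortho path has a reaction energy of -42.3 kcal/mol in electronic energy between the separate, relaxed molecules of the two sides at ωB97M-V/def2-TZVP//B3LYP-D3(BJ)/def2-SVP in the gas phase on the endo ortho path. The exo meta path has a reaction energy of -43.6 kcal/mol in electronic energy between the separate, relaxed molecules of the two sides at ωB97M-V/def2-TZVP//B3LYP-D3(BJ)/def2-SVP in the gas phase on the exo meta path.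

One further set of barriers remains. The endo meta path shows a 14.6 kcal/mol barrier in electronic energy above the separated molecules at B3LYP-D3(BJ)/def2-SVP in the gas phase on the endo meta path. The exo ortho path shows a 14.7 kcal/mol barrier in electronic energy above the separated molecules at B3LYP-D3(BJ)/def2-SVP in the gas phase on the exo ortho path. The endo ortho path shows a 15.2 kcal/mol barrier in electronic energy above the separated molecules at B3LYP-D3(BJ)/def2-SVP in the gas phase on the endo ortho path. The exo meta path shows a 15.0 kcal/mol barrier in electronic energy above the separated molecules at B3LYP-D3(BJ)/def2-SVP in the gas phase on the exo meta path.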